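`Br[C:3]#[N+:9][O-:7].C[C:5]1=[CH:1]CCCC1=O`

Two new bonds have to be made here: C3-C5 forms and O7-C1 forms. Nothing is broken outright. The partners are the bromo nitrile oxide `Br[C:3]#[N+:9][O-:7]` and the methyl cyclohexenone `C[C:5]1=[CH:1]CCCC1=O`. In the nitrile oxide, C3 carries the bromine and is triply bonded to N9, which bears the formal positive charge; O7 on the other side of N9 bears the negative one. In the enone, C5 is the ring carbon with the methyl group, next to the carbonyl carbon, and C1 is the neighbouring alkene carbon with one hydrogen.

As the two ends of the nitrile oxide join the alkene, C3-N9 drops to a double bond and C5-C1 drops to a single bond. The product is `C[C@@:5]12C(=O)CCC[C@@H:1]1[O:7][N:9]=[C:3]2Br`, in which the formal charges are gone, the bromine still stands on C3, and the methyl group sits on the carbon shared by both rings. At the saddle point the reacting atoms C3, N9, O7, C1 and C5 form a ring of five atoms.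

What a chemist wants to know next is plain. How high is the climb to that saddle point? And how much does the answer depend on the level chosen for the energy, when the structures are kept as they were optimised?

A word on conventions comes before any energy: the level is B3LYP-D3(BJ)/def2-SVP in the gas phase and the energies are given in electronic energy, unless something else is named; a barrier is counted from the separated molecules.

For the saddle point on these terms the calculation finds a 3.9 kcal/mol barrier in electronic energy above the separated molecules at B3LYP-D3(BJ)/def2-SVP in the gas phase. Single points on the same set of optimised structures come next. One of them yields an 11.7 kcal/mol barrier in electronic energy above the separated molecules at B3LYP/6-31G(d)//B3LYP-D3(BJ)/def2-SVP in the gas phase. The other puts the step at an 8.7 kcal/mol barrier in electronic energy above the separated molecules at ωB97M-V/def2-TZVP//B3LYP-D3(BJ)/def2-SVP in the gas phase.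

Now the energy released on ring closure, in the same order of levels. The geometry's own level has a reaction energy of -45.4 kcal/mol in electronic energy between the separate, relaxed molecules of the two sides at B3LYP-D3(BJ)/def2-SVP in the gas phase. Then comes a reaction energy of -40.4 kcal/mol in electronic energy between the separate, relaxed molecules of the two sides at B3LYP/6-31G(d)//B3LYP-D3(BJ)/def2-SVP in the gas phase. The third value is a reaction energy of -53.4 kcal/mol in electronic energy between the separate, relaxed molecules of the two sides at ωB97M-V/def2-TZVP//B3LYP-D3(BJ)/def2-SVP in the gas phase.

That leaves the differences in the barrier against the level of the geometry. For the first single point, in electronic energy in the gas phase, the change from B3LYP-D3(BJ)/def2-SVP to B3LYP/6-31G(d)//B3LYP-D3(BJ)/def2-SVP raises the barrier, counted from the separated molecules, by 7.7 kcal/mol. For the second, in electronic energy in the gas phase, the change from B3LYP-D3(BJ)/def2-SVP to ωB97M-V/def2-TZVP//B3LYP-D3(BJ)/def2-SVP raises the barrier, counted from the separated molecules, by 4.8 kcal/mol.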